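`CC(=O)/[CH:9]=[CH:7]/[CH:6]=[CH2:8].c1coc([CH:3]=[O:1])n1`

The ring in which the bonds change runs through six atoms, C9, C7, C6, C8, O1 and C3, of the reaction `CC(=O)/[CH:9]=[CH:7]/[CH:6]=[CH2:8].c1coc([CH:3]=[O:1])n1>>CC(=O)[C@H:9]1[CH:7]=[CH:6][CH2:8][O:1][C@@H:3]1c1ncco1`. As drawn, from left to right, this step is a hetero-Diels-Alder reaction of a diene with a heterodienophile. On the left stand the diene `[CH2:8]=[CH:6]/[CH:7]=[CH:9]/C(C)=O`, with an acetyl group on C9, and the aldehyde `[O:1]=[CH:3]c1ncco1`, whose carbon C3 carries a five-membered ring of three carbons, one oxygen and one nitrogen. C9-C3 forms and C8-O1 forms, so a six-membered ring closes, with the acetyl group on C9 and the five-membered ring on C3. In the same step C7-C6 rises to a double bond, C9-C7 drops to a single bond, C6-C8 drops to a single bond and C3-O1 drops to a single bond. The product is `CC(=O)[C@H]1C=CCO[C@@H]1c1ncco1`.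

The saddle point is exo, with the acetyl carbonyl group s-trans to the reacting C9-C7 double bond. It was optimised, with the minima on both sides, at B3LYP-D3(BJ)/def2-SVP, and each other level is a single point on those same structures. How high is the barrier for these structures, how much energy does the step release, and what do the other levels give for the same two quantities?

The setting, unless another is named: electronic energy, B3LYP-D3(BJ)/def2-SVP, the gas phase, with a barrier measured from the separated molecules. For the structures as optimised, the calculation arrives at a barrier that comes to 17.4 kcal/mol above the separated molecules, in electronic energy at B3LYP-D3(BJ)/def2-SVP in the gas phase. For the whole step it returns a -22.3 kcal/mol reaction energy between the separate, relaxed molecules of the two sides, in electronic energy at B3LYP-D3(BJ)/def2-SVP in the gas phase.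

Now the single points, one functional after another. The first of them yields a barrier that comes to 23.0 kcal/mol above the separated molecules, in electronic energy at M06-2X/def2-TZVP//B3LYP-D3(BJ)/def2-SVP in the gas phase. For the whole step, the same single point yields a -25.9 kcal/mol reaction energy between the separate, relaxed molecules of the two sides, in electronic energy at M06-2X/def2-TZVP//B3LYP-D3(BJ)/def2-SVP in the gas phase. Set against B3LYP-D3(BJ)/def2-SVP, M06-2X/def2-TZVP//B3LYP-D3(BJ)/def2-SVP raises the barrier, counted from the separated molecules, by 5.6 kcal/mol; both barriers are in electronic energy in the gas phase.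

The second single point yields a barrier that comes to 15.7 kcal/mol above the separated molecules, in electronic energy at PBE0-D3(BJ)/def2-SVP//B3LYP-D3(BJ)/def2-SVP in the gas phase. For the whole step, this one yields a -31.3 kcal/mol reaction energy between the separate, relaxed molecules of the two sides, in electronic energy at PBE0-D3(BJ)/def2-SVP//B3LYP-D3(BJ)/def2-SVP in the gas phase. Set against B3LYP-D3(BJ)/def2-SVP, PBE0-D3(BJ)/def2-SVP//B3LYP-D3(BJ)/def2-SVP lowers the barrier, counted from the separated molecules, by 1.7 kcal/mol; both barriers are in electronic energy in the gas phase.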